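Look at the groups on the reacting atoms in this reaction, as drawn: `[N-:8]=[N+:7]=[O:6].CC[C:2](C(=O)OC)=[CH2:4]>>CC[C@@:2]1(C(=O)OC)[N:8]=[N:7][O:6][CH2:4]1`. As drawn, from left to right, this step is a 1,3-dipolar cycloaddition of nitrous oxide to an alkene.

Which groups sit where? Take the alkene, `[CH2:4]=[C:2](CC)C(=O)OC`, to begin with. Its double bond joins C2 and C4. C2 bears two groups: an ethyl group and a methyl ester group, and the carbonyl carbon of the ester is bonded directly to C2. C4 is a methylene end and carries two hydrogens. You can see at once that the two ends of this double bond differ: C2 holds two carbon groups, and C4 holds none.

Now the other partner, nitrous oxide, `[N-:8]=[N+:7]=[O:6]`. What do you have here? A chain of three atoms, with N8 at one end, N7 in the middle and O6 at the other end. As drawn, N8 carries a formal negative charge and N7 a formal positive charge, while O6 carries no formal charge. This chain bears no further groups.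

Which end of the chain goes to which end of the alkene? Read the labels in the product, `CC[C@:2]1(C(=O)OC)[CH2:4][O:6][N:7]=[N:8]1`. O6 is attached to C4, and N8 is attached to C2. The oxygen end of the chain therefore meets the methylene end of the alkene, and the nitrogen end meets the carbon with the ethyl and ester groups.

What changes between the drawn structures? The bond O6-C4 forms, and the bond N8-C2 forms. The bond C4-C2 drops to a single bond, and the bond O6-N7 drops to a single bond. Nothing is cut in the drawing: every atom of the two molecules stays in the one product, and the product carries no formal charges. C2, N8, N7, O6 and C4 close a ring. The ethyl and ester groups stay on C2, which now holds four different neighbours and is drawn with a defined configuration. C4 is a ring methylene between O6 and C2.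

At the saddle point, the reacting atoms form a ring of five atoms. A path was traced from that saddle point down to both ends. How far have O6-C4 and N8-C2 come at the saddle point, and where does this step stand among its like?

Counted from the complex of the two partners, the energies are electronic, at B3LYP-D3(BJ)/def2-SVP in the gas phase; how far a bond has come is measured by the share made of its change in Wiberg bond order from end to end of the path. The barrier comes to 27.7 kcal/mol, the reaction energy to +0.3 kcal/mol. The saddle point in numbers: O6-C4 1.98 Å (bond order 0.40) and N8-C2 2.07 Å (bond order 0.39). On the mean the two forming bonds have come 42% of their way at the saddle point; the 71 steps of its class computed alike show a median of 42%, eight of ten between 39% and 46%: this step lies inside that span. These steps split at their median reaction energy, +0.9 kcal/mol: the half with the lower reaction energies has its saddle points at a median of 40%, the other half at 44%: in this class the bonds have come less far at the saddle points of the steps with the lower reaction energies; this step is of the half with the lower reaction energies. The 87 classes computed alike, cut in three by their median reaction energies: in the most downhill third (-107.9 kcal/mol to -31.5 kcal/mol) the classes' saddle points lie at a median of 27%, in the middle third at 39%, in the third at the uphill end (-9.5 kcal/mol to +39.7 kcal/mol) at 51%; this step's class, at +0.9 kcal/mol, is of the last third; for related steps textbooks know this direction, the more downhill the earlier the saddle point, as the Hammond postulate. B3LYP-D3(BJ)/def2-SVP puts this step's reaction energy too high: on the same geometries ωB97M-V/def2-TZVP gives -5.9 kcal/mol. In electronic energy the step is therefore downhill, not uphill. At ωB97M-V/def2-TZVP the median reaction energy for this step's class would be about -5 kcal/mol in place of +0.9 kcal/mol, so over half of the steps counted for it are downhill, not uphill.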